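`[BH3-:3][NH3+:1].Fc1ccc([C:9](C2CC2)=[O:4])cc1>>[BH2:3][NH2:1].Fc1ccc([C@H:9](C2CC2)[OH:4])cc1`

`[BH3-:3][NH3+:1].N#Cc1ccc([C:9](C2CC2)=[O:4])cc1>>[BH2:3][NH2:1].N#Cc1ccc([C@@H:9](C2CC2)[OH:4])cc1`

The two reactions shown share their class: either one, taken from left to right as drawn, is a transfer of two hydrogens from an amine borane to a carbonyl group.

One group separates the two structures: the 4-fluorophenyl member carries a 4-fluorophenyl group on C9, and the 4-cyanophenyl member carries a 4-cyanophenyl group at that position. On the left-hand side of each reaction stand two molecules. One is the amine borane, the same molecule in both reactions, with a formal negative charge on B3 and a formal positive charge on N1. The other is a ketone, whose carbonyl carbon C9 also bears a cyclopropyl ring. On the right-hand side stand two molecules again: a boron-nitrogen molecule without formal charges, with two hydrogens on B3 and two on N1, and a secondary alcohol, in which C9 bears the former H3 and O4 bears the former H1. For both members alike, H1-O4 and H3-C9 are new on the right-hand side, H1-N1 and B3-H3 are gone, and C9-O4 drops to a single bond. The changed group is bonded directly to C9 through a ring carbon, on the left-hand side as on the right-hand side, and thus sits on an atom whose bonds change. What tells the two groups apart, the fluorine atom or the cyano group, sits further off, at the para position of the benzene ring.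

Lower means further towards the negative; at 1.0 kcal/mol or less apart, two reaction energies are too close to call; only the level changes; the reaction energies stay electronic and in the gas phase; either member's reaction energy is a difference between the separate, relaxed molecules of the two sides: right-hand side less left-hand side; structures are not part of the comparison: reactants and products are those optimised at B3LYP-D3(BJ)/def2-SVP for both levels.

At B3LYP-D3(BJ)/def2-SVP the 4-fluorophenyl member shows a reaction energy of -12.7 kcal/mol, the 4-cyanophenyl member one of -14.4 kcal/mol; the two differ by 1.7 kcal/mol, with the 4-cyanophenyl member the lower.

For the reaction energy at ωB97M-V/def2-TZVP the calculation returns -15.8 kcal/mol for the 4-fluorophenyl member and -17.4 kcal/mol for the 4-cyanophenyl member; the two differ by 1.6 kcal/mol, with the 4-cyanophenyl member the lower.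

The difference, the 4-cyanophenyl member's reaction energy less the 4-fluorophenyl member's, is itself a reaction energy: that of a formal exchange, the 4-cyanophenyl member's reaction run forwards and the 4-fluorophenyl member's run backwards.

The shifts from B3LYP-D3(BJ)/def2-SVP to ωB97M-V/def2-TZVP are -3.1 kcal/mol (the 4-fluorophenyl member) and -3.0 kcal/mol (the 4-cyanophenyl member); the difference between the two changes by 0.1 kcal/mol, from -1.7 kcal/mol to -1.6 kcal/mol.

The count for this class covers 271 pairs built from 249 reactions: this change of level shifts a reaction energy by 1.7 kcal/mol and the difference within a pair by 0.5 kcal/mol, median sizes; in eight pairs out of ten the difference changes by at most 1.3 kcal/mol; 198 pairs can be ranked at B3LYP-D3(BJ)/def2-SVP, and at ωB97M-V/def2-TZVP the ranking is unchanged in 183, reversed in none and lost, as too close, in 15; this pair is part of that count.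

If the pair is a new one of this class, the difference at ωB97M-V/def2-TZVP can be put equal to the one at B3LYP-D3(BJ)/def2-SVP, a rule that is off by 1.3 kcal/mol or less eight times out of ten; in 183 of the 198 ranked pairs the lower member stays the same; single reaction energies are shifted at least twice as much, 1.7 kcal/mol against 0.5 kcal/mol in the median; the counts compare one setting with the other and give no verdict on either level.

For this pair the rule is off by 0.1 kcal/mol, a miss within the 1.3 kcal/mol that covers eight pairs in ten; at B3LYP-D3(BJ)/def2-SVP as at ωB97M-V/def2-TZVP, the lower reaction energy belongs to the 4-cyanophenyl member.

How often such an estimate holds was counted on some computed cases of the class; for further cases it may hold less often.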